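How high is the barrier between this radical and its new ring? The reaction as drawn is `O(NC(c1c(c2ccccc2n(Cc2cc(cc(OC[CH:5]=[CH2:7])[c:3]2)O)c1)=O)=O)C>>C1[C@H:5]([c:3]2c(O1)cc(cc2Cn1cc(C(=O)NOC)c(c2ccccc21)=O)O)[CH2:7]`. The change drawn is a closure of a five-membered ring by an aryl radical at an allyl group.

Start with the left side. C3 is a carbon of the benzene ring and carries the radical. One neighbour of C3 bears the oxygen of the allyl group, and the other bears the methylene group that links to the ring nitrogen of the fused ring system. In the allyl group, C5 is the inner carbon of the double bond and C7 is the terminal carbon.

On the right side, C5-C3 forms and C7-C5 becomes a single bond. C7 carries the radical in the product. The new ring holds five atoms: two of the benzene ring, the oxygen, the methylene group beside it and the inner allyl carbon.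

How far apart are the two ring-forming carbons at the transition state? And what has happened to the double bond there? For the ring bond, the computation shows a C5-C3 length of 2.35 Å in the transition structure, against C5-C3 measuring 1.52 Å in the path's last minimum. Along the allyl bond, the optimised structures give C7-C5 measuring 1.32 Å in the path's first minimum, C7-C5 measuring 1.34 Å at the transition state and C7-C5 measuring 1.48 Å at the product end.

Now for the energies. OrbMol v2 (a neural network potential) produced both geometries and energies. Here, barriers count from the minimum at the start of the path, in gas-phase electronic energy. How high is the step? The calculation puts it at a barrier of 1.9 kcal/mol. And where does the step finish? It comes with a reaction energy of -35.3 kcal/mol, from start to end of the path. The path started from one starting conformer. The potential approximates ωB97M-V/def2-TZVPD.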